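Look at the reactant, `C=[C:6](C[NH:2][CH:9]=O)[O:7]N`, and read what sits on the reacting atoms. C6 is an alkene carbon: it carries a terminal methylene group by a double bond, the oxygen O7, and a saturated methylene group that leads on to N2. O7 bears an amino group on its other side. N2 still has its hydrogen and is bonded to the formyl carbon C9, which carries a carbonyl oxygen and one hydrogen.

What has to happen to reach `C=[C:6]1C[NH:2]1` and `N[O:7][CH:9]=O`? Two bonds form and two break. N2-C6 forms, and that closes a three-membered ring out of N2, C6 and the methylene carbon between them. C9-O7 forms, which hands the formyl group over to oxygen. C6-O7 breaks and N2-C9 breaks. You see that nitrogen and oxygen trade partners. At the saddle point the reacting atoms N2, C6, O7 and C9 make up a ring of four atoms.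

How high is the barrier of such a swap, and how does the number depend on the level named beside it? Before any energy you need the convention: the level is B3LYP-D3(BJ)/def2-SVP in the gas phase and the energies are given in electronic energy, unless something else is named; a barrier is counted from the minimum at the reactant end of the path. The saddle point and the minima on both sides were optimised at that level, and every other level is a single point on those structures.

Here is the whole set for the climb: the barrier in electronic energy above the minimum at the reactant end of the path in the gas phase, always with the saddle point and the minima on both sides as optimised at B3LYP-D3(BJ)/def2-SVP, comes to 92.1 kcal/mol at B3LYP-D3(BJ)/def2-SVP, 93.7 kcal/mol at B3LYP/def2-SVP, 94.9 kcal/mol at M06-2X/def2-TZVP and 93.8 kcal/mol at ωB97M-V/def2-TZVP. What does the dispersion term do here? The answer of the calculation is that at B3LYP-D3(BJ)/def2-SVP, in electronic energy, the D3(BJ) dispersion term lowers the barrier, counted from the minimum at the reactant end of the path, by 1.7 kcal/mol. Now turn to the two levels with the other basis set. For one of them, set against B3LYP-D3(BJ)/def2-SVP, M06-2X/def2-TZVP//B3LYP-D3(BJ)/def2-SVP raises the barrier, counted from the minimum at the reactant end of the path, by 2.8 kcal/mol, both in electronic energy in the gas phase. For the other, set against B3LYP-D3(BJ)/def2-SVP, ωB97M-V/def2-TZVP//B3LYP-D3(BJ)/def2-SVP raises the barrier, counted from the minimum at the reactant end of the path, by 1.7 kcal/mol, both in electronic energy in the gas phase.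

And where do the products lie? The optimised minima give a 39.7 kcal/mol reaction energy in electronic energy between the minima at the two ends of the path at B3LYP-D3(BJ)/def2-SVP in the gas phase. With the dispersion term left out you get a 39.8 kcal/mol reaction energy in electronic energy between the minima at the two ends of the path at B3LYP/def2-SVP//B3LYP-D3(BJ)/def2-SVP in the gas phase. Next comes a 35.1 kcal/mol reaction energy in electronic energy between the minima at the two ends of the path at M06-2X/def2-TZVP//B3LYP-D3(BJ)/def2-SVP in the gas phase. The remaining single points yield a 36.9 kcal/mol reaction energy in electronic energy between the minima at the two ends of the path at ωB97M-V/def2-TZVP//B3LYP-D3(BJ)/def2-SVP in the gas phase.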